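Let us write the step on the board: `C/[N:9]=[C:4](\C(F)F)[N:3]=[N+:1]=[N-:5]>>C[n:9]1[c:4](C(F)F)[n:3][n:1][n:5]1`. One bond has to be made, N9-N5, and none is broken outright. Everything else on the board is a change of bond order. N9 carries the methyl group and is drawn with a double bond to C4, which also carries the difluoromethyl group. From C4 the azide chain runs through N3 and N1 to N5, with a formal plus charge on N1 and a formal minus charge on N5. So the end of the chain has to reach back to the nitrogen that carries the methyl group, and a ring closes.

Let us count that ring on the product side: N9, C4, N3, N1 and N5, five atoms. The formal charges are gone there. Written with alternating bonds, N9-C4 and N3-N1 each drop to a single bond and C4-N3 rises to a double bond, while N1-N5 ends up as a ring bond. As drawn, from left to right, this step is an azide-tetrazole ring closure.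

Now for the calculation behind the step. The saddle point and the minima on both sides were optimised at B3LYP-D3(BJ)/def2-SVP. Every other level here, PBE0-D3(BJ)/def2-TZVP and ωB97M-V/def2-TZVP, is a single point on those geometries. That leaves us with open questions. How high is this saddle point at each level? How far does the barrier shift from one level to the next? And what does each level say about the energy of the whole step?

One convention before any number: what follows is electronic energy at B3LYP-D3(BJ)/def2-SVP in the gas phase wherever nothing else is named, with each barrier counted from the reactant at its lowest located minimum. We take the shifts first, one level at a time. Set against B3LYP-D3(BJ)/def2-SVP, PBE0-D3(BJ)/def2-TZVP//B3LYP-D3(BJ)/def2-SVP moves the barrier, counted from the reactant at its lowest located minimum, by 0.3 kcal/mol, which counts as about the same, both in electronic energy in the gas phase. Next on the board is the second single point. Set against B3LYP-D3(BJ)/def2-SVP, ωB97M-V/def2-TZVP//B3LYP-D3(BJ)/def2-SVP moves the barrier, counted from the reactant at its lowest located minimum, by 0.2 kcal/mol, which counts as about the same, both in electronic energy in the gas phase.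

Now we write down the barriers themselves, starting from the level of the geometry. For the saddle point of this ring closure, the calculation has a 13.6 kcal/mol barrier in electronic energy above the reactant at its lowest located minimum at B3LYP-D3(BJ)/def2-SVP in the gas phase. The first single point carries a 13.9 kcal/mol barrier in electronic energy above the reactant at its lowest located minimum at PBE0-D3(BJ)/def2-TZVP//B3LYP-D3(BJ)/def2-SVP in the gas phase. The second single point carries a 13.8 kcal/mol barrier in electronic energy above the reactant at its lowest located minimum at ωB97M-V/def2-TZVP//B3LYP-D3(BJ)/def2-SVP in the gas phase.

That leaves the two ends of the step, the open chain and the finished ring. Between them the calculation has a reaction energy of -17.1 kcal/mol in electronic energy between the separate, relaxed molecules of the two sides at B3LYP-D3(BJ)/def2-SVP in the gas phase. The first single point comes with a reaction energy of -22.5 kcal/mol in electronic energy between the separate, relaxed molecules of the two sides at PBE0-D3(BJ)/def2-TZVP//B3LYP-D3(BJ)/def2-SVP in the gas phase. The second single point comes with a reaction energy of -23.5 kcal/mol in electronic energy between the separate, relaxed molecules of the two sides at ωB97M-V/def2-TZVP//B3LYP-D3(BJ)/def2-SVP in the gas phase.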